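`Fc1ccccc1[C:7]#[N+:1][S-:5].FC(F)(F)[C:9]#[CH:4]>>Fc1ccccc1-[c:7]1[n:1][s:5][cH:4][c:9]1C(F)(F)F`

`COC[C:7]#[N+:1][S-:5].FC(F)(F)[C:9]#[CH:4]>>COC[c:7]1[n:1][s:5][cH:4][c:9]1C(F)(F)F`

The two reactions shown share their class: either one, taken from left to right as drawn, is a 1,3-dipolar cycloaddition of a nitrile sulfide to an alkyne.

Both reactions use the same alkyne, with a trifluoromethyl group on C9 and a hydrogen on C4, and both build their ring from the same labelled atoms. On the left-hand side of each stands that alkyne beside a nitrile sulfide whose chain runs C7, N1, S5, with a triple bond C7-N1, a formal plus charge on N1 and a formal minus charge on S5. On the right-hand side of each stands one product, a five-membered ring holding one nitrogen and one sulfur side by side. Reading around that ring on the drawing gives C7, N1, S5, C4, C9 and back to C7. Two bonds are new on the right-hand side: C7-C9 and S5-C4. The triple bonds C7-N1 and C9-C4 are gone as triple bonds; those atoms stay bonded as ring neighbours. The formal charges on N1 and S5 are gone as well.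

The one group that differs is the group on C7. In the 2-fluorophenyl member it is a benzene ring bonded to C7 through one ring carbon, with the fluorine on the ring carbon next door. In the methoxymethyl member it is a methylene carbon bonded to C7 and carrying the oxygen of a methoxy group. On both sides of both reactions this group sits directly on C7, one of the atoms whose bonds change. On the left-hand side C7 is the end of the nitrile sulfide; on the right-hand side it is a ring carbon between N1 and C9, so the differing group stands on the ring atom next to the one with the trifluoromethyl group.

Reactants and products keep their gas-phase structures, and the solvent model is applied to these in a single-point calculation; which member has the lower, that is the more negative, reaction energy is said only for differences above 1.0 kcal/mol; only the medium changes; the reaction energies stay electronic and at B3LYP-D3(BJ)/def2-SVP; one definition serves both members: right-hand side less left-hand side, taken between the separate, relaxed molecules of the two sides.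

In the gas phase the reaction energy of the 2-fluorophenyl member is -84.1 kcal/mol and that of the methoxymethyl member -90.2 kcal/mol, so that the methoxymethyl member lies 6.1 kcal/mol lower.

The 2-fluorophenyl member has a reaction energy of -81.5 kcal/mol in a conductor-like polarizable continuum model of acetonitrile, the methoxymethyl member one of -86.5 kcal/mol: a difference of 5.0 kcal/mol, and the methoxymethyl member lies lower.

On paper, the methoxymethyl member's reaction forwards and the 2-fluorophenyl member's backwards add up to an exchange, whose energy is the methoxymethyl member's reaction energy less the 2-fluorophenyl member's.

As the medium changes, the 2-fluorophenyl member's reaction energy shifts by +2.6 kcal/mol, the methoxymethyl member's by +3.7 kcal/mol; the difference reads -6.1 kcal/mol in the gas phase and -5.0 kcal/mol in the conductor-like model of acetonitrile and so changes by 1.1 kcal/mol.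

For 363 pairs from 281 reactions of the class, one reaction energy shifts by 3.5 kcal/mol and a pair's difference by 0.4 kcal/mol (median sizes); in eight pairs out of ten the difference changes by 1.0 kcal/mol at most; a lower member can be named in the gas phase in 186 pairs: in the conductor-like model of acetonitrile the same member is lower in 168, the other in 6, and the call is too close in 12; this pair is part of that count.

Looking ahead to the next pair of this class, the difference in the gas phase serves as the estimate in the conductor-like model of acetonitrile, to within 1.0 kcal/mol eight times out of ten; the lower member stays the lower in 168 of 186 pairs that can be ranked; single reaction energies are shifted at least twice as much, 3.5 kcal/mol against 0.4 kcal/mol in the median; agreement between the two settings is counted; the accuracy of the continuum model is a separate matter.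

In this pair the difference changes by 1.1 kcal/mol, outside the rule's 1.0 kcal/mol; the methoxymethyl member stays the lower member, in the gas phase and in the conductor-like model of acetonitrile.

How often such an estimate holds was counted on some computed cases of the class; for further cases it may hold less often.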